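Question: how does the addition of `C/C=C\N` to `CC(=O)O`, giving `[H]/N=C/C(C)C(C)(O)O`, run along its path, where does its transition state lie, and how high is the barrier?

Start from the drawn structures, `C[C:7](O)=[O:6].C/[CH:9]=[CH:8]\[NH2:4]>>[H]/[N:4]=[CH:8]/[CH:9](C)[C:7](C)(O)[OH:6]`. In the acid, C7 carries a methyl group, a hydroxyl group and the doubly bonded oxygen O6. In the other partner, C9 carries a methyl group and is doubly bonded to C8, and C8 bears the amino nitrogen N4, which holds H4. Going to the product, C7-C9 forms, O6-H4 forms and N4-H4 breaks. In the drawing, C8-C9 drops to a single bond, N4-C8 rises to a double bond and C7-O6 drops to a single bond. The reacting atoms H4, N4, C8, C9, C7 and O6 make up a ring of six atoms in the transition state.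

What would one expect from this alone? The forecaster reasoned that the amino group should make C9 a good attacker on carbon. It thought that the hydroxyl group on C7 would make the carbonyl carbon a poor partner for that attack, and it expected the barrier to be set by these two opposing effects. The forecaster argued that H4 should leave N4 only once nitrogen had taken on positive character. It therefore expected the carbon-carbon bond to change before the bond from nitrogen to hydrogen. From that the forecaster inferred that the path would run in two stages over one saddle point, bonding at carbon and then transfer of the hydrogen. The forecaster judged that the product should lie above the reactants, and it expected a central transition state.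

Now the path itself, from the reactant end. On conventions: what follows is electronic energy at B3LYP-D3(BJ)/def2-SVP in the gas phase wherever nothing else is named, with each barrier counted from the complex of the two partners; the bond orders are of Wiberg's kind, in the IAO basis. The thing to look at near the start of the stretch is where the two carbons and the hydrogen stand: at 3% of the stretch of the path in which the bonds change the electronic energy at B3LYP-D3(BJ)/def2-SVP in the gas phase is 15.2 kcal/mol above the complex of the two partners, with C7-C9 at 2.40 Å (bond order 0.11), O6-H4 at 1.84 Å (0.06), N4-H4 at 1.03 Å (0.84).

The next thing to look for is the top of the profile. According to the calculation, the transition state lies at 56% of the stretch of the path in which the bonds change. On its position: the blind forecast that the transition state would be central holds: judged by how far the bond changes have come, the transition state is central. For the height the calculation gives a barrier of 32.0 kcal/mol in electronic energy above the complex of the two partners at B3LYP-D3(BJ)/def2-SVP in the gas phase. Beside it stands a barrier of 34.1 kcal/mol in electronic energy above the complex of the two partners at ωB97M-V/def2-TZVP//B3LYP-D3(BJ)/def2-SVP in the gas phase. On the height: the blind forecast of 31.0 kcal/mol for the barrier in electronic energy above the complex of the two partners at B3LYP-D3(BJ)/def2-SVP in the gas phase came out 1.0 kcal/mol too low, which counts as a hit.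

Do the two bonds to H4 go their own ways? The calculation finds that along the path N4-H4 and O6-H4 change together. On the sequence of carbon bonding and hydrogen release: the blind forecast that C7-C9 would change before N4-H4 along the path stays open: the calculation does not settle it. On the shape of the path: the forecast that the path would run in two stages does not hold: the path runs in one stage.

The place to look at now is the product end, again for the two carbons and the hydrogen: at 99% of the stretch of the path in which the bonds change the electronic energy at B3LYP-D3(BJ)/def2-SVP in the gas phase is 12.1 kcal/mol above the complex of the two partners, with C7-C9 at 1.61 Å (bond order 0.90), O6-H4 at 0.98 Å (0.72), N4-H4 at 1.67 Å (0.15).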